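`C[C@:7]1([CH:2]=O)[CH:5]=[CH:3][CH:1]=[C:8]1c1ccc(C(F)(F)F)cc1`

A methyl group and a formyl group share the saturated ring carbon C7 in the reaction `C[C@:7]1([CH:2]=O)[CH:5]=[CH:3][CH:1]=[C:8]1c1ccc(C(F)(F)F)cc1>>C[C:7]1=[C:8](c2ccc(C(F)(F)F)cc2)[CH:1]=[CH:3][C@@H:5]1[CH:2]=O`. The step drawn here, read from left to right, is a [1,5]-sigmatropic shift of an acyl group around a cyclopentadiene ring. The reactant is a cyclopentadiene, a ring of five carbons. Around the ring run C7, C5, C3, C1 and C8, with double bonds between C5 and C3 and between C1 and C8, and a single bond between C3 and C1. C7 carries four bonds to carbon, to the methyl group, to the formyl carbon C2, and to its ring neighbours C5 and C8, and it is a stereocentre as drawn. C8 bears a phenyl ring with a trifluoromethyl group in the para position, whereas C5, C3 and C1 each bear one hydrogen. The formyl carbon C2 bears a hydrogen and a doubly bonded oxygen, and it keeps both through the step. At the formyl group, C2-C7 breaks and the new bond C2-C5 forms, so the formyl group passes from C7 to the neighbouring ring carbon C5. Inside the ring, C7-C8 rises to a double bond and C3-C1 rises to a double bond, while C5-C3 drops to a single bond and C1-C8 drops to a single bond. In the product `C[C:7]1=[C:8](c2ccc(C(F)(F)F)cc2)[CH:1]=[CH:3][C@@H:5]1[CH:2]=O`, C5 is the saturated ring carbon, a stereocentre bearing the formyl group and a hydrogen, and C7 bears the methyl group alone beside its new double bond. Counted from the reactant at its lowest located minimum: electronic energies, gas phase, geometries from B3LYP-D3(BJ)/def2-SVP throughout. At B3LYP/def2-SVP this step's barrier is 14.9 kcal/mol, at B3LYP-D3(BJ)/def2-SVP 16.1 kcal/mol: a move by +1.2 kcal/mol. For that change the class's median is +0.3 kcal/mol over 60 steps computed alike; eight of ten lie between -0.4 kcal/mol and +1.2 kcal/mol; this step lies at the upper edge of that span. A small median move, +0.3 kcal/mol: on a next step of this class computed alike allow for 0.9 kcal/mol around the barrier at B3LYP/def2-SVP with the median added: so near the sum came to the barrier at B3LYP-D3(BJ)/def2-SVP in eight of ten or more of these steps. On this step itself 14.9 kcal/mol with the median added gives 15.2 kcal/mol, 0.9 kcal/mol from the 16.1 kcal/mol at B3LYP-D3(BJ)/def2-SVP: within that allowance.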